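`[O-][C:2](=[CH2:3])/[NH+:12]=[CH:15]\[CH3:11]>>O=[C:2]1[CH2:3][CH2:11][CH2:15][NH:12]1` is the first reaction. `C[C:4]1=[CH:6][CH:14](C)[CH:1]=[N:10]1>>C[C:4](=[N+:10]=[CH-:1])/[CH:6]=[CH:14]/C` is the second reaction. Which of the two barriers is the higher, that of the open chain that closes to a lactam while a hydrogen shifts or that of the dimethyl ring that opens to a chain, in electronic energy and in free energy alike, and how does the gap between them change on the way from one to the other?

I start with the first reaction. I read the reactant `[O-][C:2](=[CH2:3])/[NH+:12]=[CH:15]\[CH3:11]` atom by atom. It is an open chain. C2 is the branching carbon. C2 bears an oxygen with a formal negative charge. C2 is doubly bonded to C3, a terminal methylene end. C2 is singly bonded to N12. N12 carries one hydrogen and a formal positive charge. N12 is doubly bonded to C15. C15 carries one hydrogen and the methyl carbon C11. H11 is one of the three hydrogens on C11. I count the bonds to hydrogen: two on C3, one on N12, one on C15, three on C11. Seven.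

Now the product `O=[C:2]1[CH2:3][CH2:11][CH2:15][NH:12]1`. It is a ring of five atoms: C2, C3, C11, C15, N12. C2 now bears a carbonyl oxygen, and N12 beside it makes the ring a lactam. The formal charges are gone. I work out what must happen. The two ends of the chain, C3 and C11, must meet. C3-C11 forms, and the ring closes. C11 then has to give up a hydrogen. C11-H11 breaks. C15-H11 forms. H11 goes to the neighbouring carbon. C3-C2 drops to a single bond. C15-N12 drops to a single bond. Two bonds form and one breaks. At the saddle point the reacting atoms form a ring of six atoms.

I turn to the second reaction. The reactant `C[C:4]1=[CH:6][CH:14](C)[CH:1]=[N:10]1` is already a ring of five atoms: C4, C6, C14, C1, N10. C4 bears a methyl group and is doubly bonded to C6. C6 carries one hydrogen. C14 is the saturated carbon of the ring, with one hydrogen and the other methyl group. C1 carries one hydrogen and is doubly bonded to N10. N10 is singly bonded to C4 and bears no hydrogen. No atom has a formal charge. Bonds to hydrogen: three in each methyl group, one each on C6, C14 and C1. Nine.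

The product `C[C:4](=[N+:10]=[CH-:1])/[CH:6]=[CH:14]/C` is an open chain. C14-C1 breaks, and the ring is gone. C14-C6 rises to a double bond. C4-C6 drops to a single bond. C4-N10 rises to a double bond. N10 now holds two double bonds, one to C4 and one to C1, and bears a formal positive charge. C1 is the chain's end, with one hydrogen and a formal negative charge. Every hydrogen stays on the atom where it began. One bond breaks and none forms.

Now the two side by side. Both deal with a ring of five atoms that holds one nitrogen. One builds it, the other takes it apart. The lactam closure starts with a pair of formal charges and ends with none. The ring opening starts with none and ends with a pair. One molecule has an oxygen, the other has two methyl groups and no oxygen. In one a hydrogen changes its carbon; in the other a carbon-carbon bond of the ring is cut and the hydrogens stay. The drawings differ in several places. Read off the two drawings, in the first reaction a hydrogen is among the atoms whose bonds form or break, in the second reaction none is; both start from one molecule and end as one.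

All barriers here stand at ωB97M-V/def2-TZVP on geometries from B3LYP-D3(BJ)/def2-SVP in the gas phase; each barrier is counted from the minimum at the reactant end of the path. A frequency calculation at B3LYP-D3(BJ)/def2-SVP gives the zero-point and thermal terms; the temperature is 298.15 K. For the first reaction, in kcal/mol: 60.8 in electronic energy, 57.7 with zero-point energy, 57.0 as an enthalpy, 58.8 as a free energy (harmonic, 1 atm), 58.6 as a free energy (low modes after Grimme, 1 M). From electronic energy to free energy, the second reaction's barrier in kcal/mol reads 59.7 (electronic energy), 56.8 (zero-point energy added), 57.1 (enthalpy), 56.3 (free energy, harmonic, 1 atm), 56.3 (free energy, low modes after Grimme, 1 M). From 1 atm to 1 M neither free-energy barrier moves: in each reaction one species becomes one saddle point. Apart from the standard state, the last step moves the first reaction's barrier by about -0.2 and the second's by about +0.1 kcal/mol: the low modes' treatment after Grimme.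

For the closure to the lactam, with H11 going from C11 to C15, -3.1 kcal/mol is the first reaction's zero-point step; the 830 reactions from one molecule, where a hydrogen goes from carbon to carbon, have a median of -3.7, with the first tenth at -5.2 and the last at -2.7 kcal/mol: it lies between the two tenths. Where the dimethyl ring opens and C14-C1 breaks, -2.9 kcal/mol is the second reaction's zero-point step; the 5,257 reactions from one molecule with no hydrogen among the atoms whose bonds form or break have a median of -1.9, with the first tenth at -3.3 and the last at -0.8 kcal/mol: it lies between the two tenths. Lactam closure and ring opening side by side: adding zero-point energy moves the first reaction's barrier by -3.1 and the second's by -2.9 kcal/mol: about the same step in both. Next come the bonds to hydrogen of both starting molecules: the first reaction has seven modes above 2,500 cm-1 in the reactant and six at the saddle point; the second has nine and nine; in both the first count equals the number of bonds to hydrogen atoms; in the first reaction one bond to hydrogen breaks, C11-H11, and one such mode is missing at the saddle point; in the second reaction none breaks and none is missing. For the hydrogen shift and the ring opening in turn, the first reaction's zero-point step has -3.9 from the modes above 2,500 cm-1 and +0.8 kcal/mol from all other modes together, the second's -0.2 and -2.7 kcal/mol: the part of the modes above 2,500 cm-1 is the lower in the first reaction, by 3.7 kcal/mol. In the second reaction no such mode is missing, and all other modes together take 2.7 kcal/mol. My pair puts a closure with a moving hydrogen beside an opening where the hydrogens keep their places, and in 79 of 100 pairs of this kind the zero-point step is the lower where a hydrogen is among the atoms whose bonds form or break; in this pair the two steps are about the same. Lactam closure against ring opening, at the end: the first reaction's barrier is the higher in both: by 1.1 kcal/mol in electronic energy and by 2.3 kcal/mol in free energy (low modes after Grimme, 1 M), a gap wider by 1.2 kcal/mol.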